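`O=[N+]([O-])c1cccc([C@H:4]2[CH:5]=[CH:8][CH2:3][S@@:9](=O)[O:7]2)c1>>O=[N+]([O-])c1cccc(/[CH:4]=[CH:5]/[CH:8]=[CH2:3])c1.O=[S:9]=[O:7]`

`O=[S@@:9]1[CH2:3][CH:8]=[CH:5][C@H:4](C(F)F)[O:7]1>>O=[S:9]=[O:7].FC(F)/[CH:4]=[CH:5]/[CH:8]=[CH2:3]`

The two reactions drawn here belong to one class: read from left to right, each is a retro-hetero-Diels-Alder loss of sulfur dioxide from a sultine to a diene.

The single change: C4 carries a 3-nitrophenyl group in the 3-nitrophenyl member and a difluoromethyl group in the difluoromethyl member. The rest of the two drawings is identical. Each reactant is a sultine, a ring of six atoms that runs C4, C5, C8, C3, S9, O7 and back to C4. S9 bears an extra oxygen outside the ring, doubly bonded, and sits between the methylene carbon C3 and the ring oxygen O7. C4 is the ring carbon bonded to O7, and it bears one hydrogen plus the varied group. C8-C5 is the ring's carbon-carbon double bond. In both members two bonds break: C3-S9 and C4-O7. The ring opens at both of those places. C3-C8 rises to a double bond. C5-C4 rises to a double bond. C8-C5 drops to a single bond. O7-S9 rises to a double bond. The varied group sits directly on C4, an atom whose bond to O7 breaks: the difluoromethyl carbon is bonded straight to C4, and the phenyl ring is bonded to C4 through one ring carbon, with the nitro group meta to that attachment, further off. The products are sulfur dioxide, made of S9, O7 and the oxygen outside the ring, and a diene with the chain C3, C8, C5, C4, whose C5-C4 double bond is drawn trans. The varied group stays on C4, at one end of the diene.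

The zero of both barriers is the reactant at its lowest located minimum; the energies in both media rest on the geometries optimised in the gas phase; two barriers that lie 1.0 kcal/mol or less apart count as too close to call; the kind of energy and the level stay the same throughout: electronic energy, at B3LYP-D3(BJ)/def2-SVP. In the gas phase the barrier is 17.2 kcal/mol for the 3-nitrophenyl member and 22.8 kcal/mol for the difluoromethyl member: the two lie 5.6 kcal/mol apart, and the 3-nitrophenyl member has the lower barrier. In a conductor-like polarizable continuum model of acetonitrile, the 3-nitrophenyl member has a barrier of 16.5 kcal/mol and the difluoromethyl member one of 22.3 kcal/mol; the gap is 5.8 kcal/mol, and the lower barrier is the 3-nitrophenyl member's. Set against the gas phase, the conductor-like model of acetonitrile moves the 3-nitrophenyl member's barrier by -0.7 kcal/mol and the difluoromethyl member's by -0.5 kcal/mol: the gap (the difluoromethyl member's barrier less the 3-nitrophenyl member's) goes from +5.6 kcal/mol to +5.8 kcal/mol and so moves by 0.2 kcal/mol. Taking the counted pairs of the class together, 289 pairs of 249 reactions, a barrier's move has a median size of 0.5 kcal/mol, a gap's move one of 0.4 kcal/mol, and eight of ten gaps move by no more than 0.9 kcal/mol; counted over the 148 pairs whose gap is called in the gas phase: the same order in the conductor-like model of acetonitrile in 124, the other order in none, too close to call in 24; this pair is among those counted. Turning to a further pair of the class, what the gap is in the gas phase serves as the estimate in the conductor-like model of acetonitrile, and eight of ten stay within 0.9 kcal/mol of that; against a gap's 0.4 kcal/mol, a barrier's own median move is 0.5 kcal/mol: more, but not twice as much; how true the continuum model is lies outside these numbers. The gap of this pair moves by 0.2 kcal/mol, which lies within the 0.9 kcal/mol that covers eight cases of ten; the order of the two holds, with the 3-nitrophenyl member the lower in the gas phase as in the conductor-like model of acetonitrile.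

How often such an estimate holds was counted on some computed cases of the class; for further cases it may hold less often.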